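The ethyl member: `CC[C:2](=[O:3])[C:5](C)(C)[B:9](OC)OC>>CC[C:2]([O:3][B:9](OC)OC)=[C:5](C)C`. The cyanomethyl member: `CO[B:9](OC)[C:5](C)(C)[C:2](CC#N)=[O:3]>>CO[B:9](OC)[O:3][C:2](CC#N)=[C:5](C)C`. The two reactions drawn here belong to one class: read from left to right, each is a 1,3-shift of boron from carbon to oxygen in an alpha-boryl ketone.

Same in the ethyl member and the cyanomethyl member: a ketone with the C2-O3 carbonyl, and next to it C5, which carries two methyl groups and a boron atom, B9, with two methoxy groups on it. Same bond changes too: B9-O3 forms and B9-C5 breaks, so boron ends up on oxygen. C5-C2 rises to a double bond and C2-O3 drops to a single bond. Only one group differs, the other substituent on C2: an ethyl group in the ethyl member, a cyanomethyl group in the cyanomethyl member. C2 is neither end of the bonds that form and break; it is bonded to both O3 and C5, the atoms at either end of boron's shift. So the varied group stands next to the atoms that swap partners, on the carbon whose two bonds change order. In both groups a methylene touches C2; that methylene carries a methyl group in one member and a cyano group in the other. Each product is a boron enolate: O3 carries the dimethoxyboryl group, C2 keeps the varied group, and C5 keeps its two methyl groups at the end of the new double bond.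

The geometries come from B3LYP-D3(BJ)/def2-SVP for both kinds of energy, the harmonic frequencies from the same level; the barriers are given at B3LYP-D3(BJ)/def2-SVP, in the gas phase, all of them; which barrier is the lower is said only for gaps over 1.0 kcal/mol; the two barriers have the same kind of zero: the reactant at its lowest located minimum; a zero-point-corrected energy holds the electronic energy and the zero-point energy of the harmonic vibrations. The barriers in electronic energy are 26.5 kcal/mol for the ethyl member and 29.1 kcal/mol for the cyanomethyl member; the gap is 2.6 kcal/mol, and the lower barrier is the ethyl member's. In the zero-point-corrected energy the barrier is 24.7 kcal/mol for the ethyl member and 27.3 kcal/mol for the cyanomethyl member: the ethyl member has the lower barrier, by 2.6 kcal/mol. With the change of the kind of energy the ethyl member's barrier moves by -1.8 kcal/mol and the cyanomethyl member's by -1.8 kcal/mol: taken as the cyanomethyl member's barrier less the ethyl member's, the gap is +2.6 kcal/mol before the change and after, the same to the tenth. With 30 pairs of 35 reactions of this class counted, by size, the median move is 0.4 kcal/mol for a barrier and 0.3 kcal/mol for a gap, and eight gaps of ten move by 0.9 kcal/mol or less; 23 of the pairs have a gap that is called in electronic energy: in the zero-point-corrected energy the order is kept in 22 of these, turned round in none and too close to call in 1; this pair is among those counted. Turning to a further pair of the class, the gap in the zero-point-corrected energy is usually found within 0.9 kcal/mol of the gap in electronic energy; a barrier by itself moves by 0.4 kcal/mol in the median, more than a gap (0.3 kcal/mol) but less than twice as far; these numbers leave aside how near the harmonic treatment comes to the truth. This pair's gap moves by 0.0 kcal/mol, within the allowance of 0.9 kcal/mol; and the order stands: the lower barrier is the ethyl member's in electronic energy and in the zero-point-corrected energy.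

How often such an estimate holds was counted on some computed cases of the class; for further cases it may hold less often.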